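For the step `C[C:2](C)=[S+:3][O-:8].COC(=O)[C:6](SC)=[CH2:4]>>COC(=O)[C@:6]1(SC)[C:2](C)(C)[S:3][O:8][CH2:4]1`, where on its path does the saddle point lie, and where does that place the step among others of its class?

Two bonds have to be made, C2-C6 and O8-C4. C2-S3 drops to a single bond, and C6-C4 drops to a single bond. S3-O8 is drawn as a single bond on both sides, and no bond is broken outright.

As drawn, from left to right, this step is a 1,3-dipolar cycloaddition of a sulfine (a thiocarbonyl oxide) to an alkene.

The sulfine supplies a chain of three atoms. C2 carries two methyl groups and a double bond to S3. S3 bears the positive formal charge and is bonded to O8, which bears the negative formal charge. The two ends of the chain are C2 and O8.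

The alkene has its double bond between C6 and C4. C4 is a methylene end, with two hydrogens and no other group. C6 bears two groups: a methyl ester group, joined through its carbonyl carbon, and a methylsulfanyl group, joined through its sulfur. The sulfur of that group carries no label, and the atoms of both groups stand outside the list of bonds that change.

The new bonds pair the ends of the two partners: C2 goes to the substituted carbon C6, and O8 goes to the methylene carbon C4. The product has a ring of five atoms, in the order C2, S3, O8, C4, C6. In this ring C2 still carries its two methyl groups, and C6 still carries the ester group and the methylsulfanyl group, so the two neighbouring ring carbons C2 and C6 bear no hydrogen. C4 is now a ring methylene bonded to O8. S3 is bonded to C2 and O8, and the product as drawn has no formal charges. C6 is drawn as a stereocentre with one configuration.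

At the saddle point the reacting atoms C2, S3, O8, C4 and C6 form a ring of five atoms, and the shape of this transition state is exo, with the ester carbonyl group s-trans to the reacting C6-C4 double bond.

A bond's progress is the share made of its change in Wiberg bond order from end to end of the path; the energies, electronic, in the gas phase, at B3LYP-D3(BJ)/def2-SVP, count from the complex of the two partners. The barrier comes to 17.2 kcal/mol, the reaction energy to -22.0 kcal/mol. The saddle point has C2-C6 at 2.67 Å (bond order 0.21) and O8-C4 at 1.77 Å (bond order 0.56). 39%: so far, on the mean, the two forming bonds have come at the saddle point; over 299 steps of the class, computed alike, the median is 37%, and the middle eight tenths run from 33% to 39%: this step lies at the upper edge of that span, within a point of its end. Cut in two at their median reaction energy, -30.6 kcal/mol, these steps part so: the more downhill half has its saddle points at a median of 36%, the other half at 38%: in this class the bonds have come less far at the saddle points of the more downhill steps; this step is of the less downhill half. Its class beside two others computed alike, in the order of their median reaction energies; each gives that median and the median of how far the bonds have come at the saddle points: 158 steps of the kind a 1,3-dipolar cycloaddition of an azimine to an alkyne: -51.5 kcal/mol, 30%; this step's own class, 299 steps: -30.6 kcal/mol, 37%; 90 steps of the kind a retro-Diels-Alder loss of an alkyne from a 7-oxanorbornadiene to a furan: +11.2 kcal/mol, 60%. Eight of ten or more of the steps of this step's class keep within 4 points of its median; allow for as much on a next step of the class; less far the more downhill that next step is. Oxidised sulfur needs a larger basis than def2-SVP. With the geometries unchanged, a better level, ωB97M-V/def2-TZVP, gives this step a barrier of 25.9 kcal/mol and a reaction energy of -17.7 kcal/mol. At ωB97M-V/def2-TZVP the median reaction energy for this step's class would be about -27 kcal/mol in place of -30.6 kcal/mol.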